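Trust nothing yet and read the drawing: `COC(=O)[C@:2]12[C@@](C)(CO)C[C@H:5]([CH:9]=[N:6]1)[N:4]=[N:3]2>>COC(=O)[C:2]1=[N:6][CH:9]=[CH:5]C[C@]1(C)CO.[N:4]#[N:3]`. C2 carries the ester group and is bonded to N3 and N6. Its remaining ring neighbour is a carbon that bears a methyl group and a hydroxymethyl group. C5 carries one hydrogen and is bonded to N4, to C9 and to a ring methylene. C9 is double-bonded to N6, and the double bond between N3 and N4 bridges C2 and C5.

As drawn, from left to right, this step is a retro-Diels-Alder loss of dinitrogen from the bicyclic adduct of an azine and an alkene.

Which bonds must go? C2-N3 and N4-C5 break, and N3 and N4 leave as dinitrogen. What else changes in the drawing? C2-N6 rises to a double bond, C5-C9 rises to a double bond, N3-N4 rises to a triple bond, and C9-N6 drops to a single bond. What is left behind? The drawn product has a six-membered ring carrying the ester group.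

What can the structures alone promise? The forecaster expected a strong release of energy as dinitrogen forms, and it concluded that the transition state should come early. Which bond should loosen first? The forecaster reasoned that C2-N3 would lead since the ester group and N6 could delocalize the electron density left at C2. It expected C5 to have only C9 for support. The forecaster argued that the second bond would weaken once the first lengthened, and it expected one continuous stage with no intermediate. The forecaster reasoned that the help of the ester group and the pull toward the product should keep the barrier moderate, and it guessed a figure.

Those are claims, so put them to the test. Unless something else is named, an energy here is an electronic energy at B3LYP-D3(BJ)/def2-SVP in the gas phase, and a barrier is counted from the minimum at the reactant end of the path. The bond orders are of Wiberg's kind, in the IAO basis.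

Where does the transition state lie? The transition state lies at 25% of the stretch of the path in which the bonds change. What do C2-N3 and N4-C5 look like at that point? 25% into the stretch of the path in which the bonds change, the electronic energy at B3LYP-D3(BJ)/def2-SVP in the gas phase stands at 5.4 kcal/mol above the minimum at the reactant end of the path; C2-N3 is 1.87 Å long (bond order 0.54), N4-C5 is 1.75 Å long (0.64).

How high is the climb, really? The calculation offers a barrier in electronic energy above the minimum at the reactant end of the path at ωB97M-V/def2-TZVP//B3LYP-D3(BJ)/def2-SVP in the gas phase that comes to 9.2 kcal/mol. Next to it stands a barrier in electronic energy above the minimum at the reactant end of the path at B3LYP-D3(BJ)/def2-SVP in the gas phase that comes to 5.4 kcal/mol. The blind forecast of 26.0 kcal/mol for the barrier in electronic energy above the minimum at the reactant end of the path at B3LYP-D3(BJ)/def2-SVP in the gas phase was 20.6 kcal/mol too high.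

The blind forecast that the transition state would be early holds: judged by how far the bond changes have come at the transition state, 36% on average (under 40% early, over 60% late), the transition state is early; the per cent of the stretch says where it lies on the way, which is another measure.

Do C2-N3 and N4-C5 change together or one after the other? C2-N3 reaches half of its change at 31% of the stretch of the path in which the bonds change, and N4-C5 reaches half of its change at 36% of that stretch. The blind forecast that C2-N3 would change before N4-C5 along the path has the numbers leaning for it: they put C2-N3 ahead, though not by enough on every measure for a firm call.

What of the course as a whole? The forecast that the path would run in one stage holds: the path has a single stage.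

And what remains of C2-N3 and N4-C5 further along? 74% into the stretch of the path in which the bonds change, the electronic energy at B3LYP-D3(BJ)/def2-SVP in the gas phase stands at 15.7 kcal/mol below the minimum at the reactant end of the path; C2-N3 is 2.29 Å long (bond order 0.10), N4-C5 is 2.29 Å long (0.11). The point at 74% of that stretch is not the path's end: its energy stands 21.3 kcal/mol above the minimum at the product end of the path. The calculation assigns the step a reaction energy of -37.0 kcal/mol in electronic energy between the minima at the two ends of the path at B3LYP-D3(BJ)/def2-SVP in the gas phase.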